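What happens in this step between a nitrile sulfide and an alkyne, and how high is its barrier?

Start with what the drawing shows, the reaction as written: `Clc1ccccc1[C:6]#[N+:1][S-:5].CC(C)(C)[C:3]#[CH:2]>>CC(C)(C)[c:3]1[c:6](-c2ccccc2Cl)[n:1][s:5][cH:2]1`. As drawn, from left to right, this step is a 1,3-dipolar cycloaddition of a nitrile sulfide to an alkyne.

On the left stand two molecules. In the nitrile sulfide, a chain of three atoms runs from C6 through N1 to S5. C6 is joined to N1 by a triple bond as drawn. N1 carries a formal positive charge, and S5, at the end of the chain, carries a formal negative charge. The other end of the chain, C6, bears a benzene ring, and a chlorine atom sits on the ring carbon next to the one bonded to C6. The alkyne has its triple bond between C3 and C2. C3 carries a tert-butyl group, a carbon with three methyl groups on it. C2 carries one hydrogen, so it is the terminal end of the alkyne.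

Two bonds form, and the drawing fixes which ends meet. C6 forms a new bond to C3, the alkyne carbon with the tert-butyl group. S5 forms a new bond to C2, the alkyne carbon with the hydrogen. C6-N1 and C3-C2, each a triple bond on the left, end up as bonds of a ring on the right, and the two formal charges are gone from the drawn product.

The product holds one new five-membered ring, an isothiazole, with sulfur and nitrogen bonded to each other. The tert-butyl group and the chlorophenyl ring stand on neighbouring ring carbons, the ring carbon next to sulfur keeps its hydrogen, and nitrogen and sulfur carry no substituent.

Electronic energies in the gas phase, barriers from the separated molecules; both levels on geometries from B3LYP-D3(BJ)/def2-SVP.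

Between B3LYP/def2-SVP and B3LYP-D3(BJ)/def2-SVP this step's barrier moves by -11.1 kcal/mol: from 22.5 kcal/mol to 11.4 kcal/mol. Eight of ten of the 298 steps of its class computed alike show a move between -10.0 kcal/mol and -6.1 kcal/mol, with a median of -8.1 kcal/mol: this step lies under the lower end of that span. The barrier at B3LYP/def2-SVP with the class's median added came within 2.0 kcal/mol of the barrier at B3LYP-D3(BJ)/def2-SVP in eight of ten or more of these steps: allow for as much on a next step of the class. Tried on this step: 14.4 kcal/mol expected, 11.4 kcal/mol found at B3LYP-D3(BJ)/def2-SVP: off by 3.0 kcal/mol, outside the allowance.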